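`CC(=O)c1ccc([C@H:3]2[CH:7]=[CH:6][CH2:4][O:2][S@:8]2=O)cc1>>CC(=O)c1ccc(/[CH:3]=[CH:7]/[CH:6]=[CH2:4])cc1.O=[S:8]=[O:2]`

`O=[S@:8]1[O:2][CH2:4][CH:6]=[CH:7][C@H:3]1Cc1ccccc1>>O=[S:8]=[O:2].c1ccc(C/[CH:3]=[CH:7]/[CH:6]=[CH2:4])cc1`

The two reactions drawn here belong to one class: read from left to right, each is a retro-hetero-Diels-Alder loss of sulfur dioxide from a sultine to a diene.

Same in both: a six-membered ring made of C3, C7, C6, C4, O2 and S8, with C7 and C6 joined by the ring's carbon-carbon double bond. C4 is a methylene carbon bonded to the ring oxygen O2. S8 sits between O2 and C3 and also carries a doubly bonded oxygen outside the ring. Two bonds break, C3-S8 and C4-O2, and the drawing shows none forming. The rest is rearrangement of the bonds that stay: C3-C7 rises to a double bond, C6-C4 rises to a double bond, C7-C6 drops to a single bond, and O2-S8 rises to a double bond.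

The one change is the group on C3, which is an atom of the breaking bond C3-S8. In the 4-acetylphenyl member, C3 bears a benzene ring directly, with an acetyl group at the para position. In the benzyl member, C3 bears a methylene carbon linked to an unsubstituted phenyl ring.

Products: S8 leaves with O2 and its other oxygen as sulfur dioxide. The carbon chain C3, C7, C6, C4 remains as a diene, ending in a terminal methylene at C4. The group from C3 stays on that diene's other end, and the C3-C7 double bond is drawn trans.

At 1.0 kcal/mol or less a gap counts as too close to call; the barriers are told at B3LYP-D3(BJ)/def2-SVP, in the gas phase, all of them; both kinds of energy rest on the geometries computed at B3LYP-D3(BJ)/def2-SVP, and the harmonic frequencies are computed there too; both members' barriers are counted from the reactant at its lowest located minimum; a free energy here means 298.15 K and an ideal gas at 1 atm for every molecule.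

For the 4-acetylphenyl member the barrier in electronic energy is 18.1 kcal/mol, for the benzyl member it is 21.8 kcal/mol; the gap is 3.7 kcal/mol, and the lower barrier is the 4-acetylphenyl member's.

In free energy the barrier is 15.9 kcal/mol for the 4-acetylphenyl member and 19.1 kcal/mol for the benzyl member; the gap is 3.2 kcal/mol, and the lower barrier is the 4-acetylphenyl member's.

From electronic energy to free energy the 4-acetylphenyl member's barrier moves by -2.2 kcal/mol and the benzyl member's by -2.7 kcal/mol; the gap between the two, counted as the benzyl member's barrier less the 4-acetylphenyl member's, changes from +3.7 kcal/mol to +3.2 kcal/mol, by 0.5 kcal/mol.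

For the 240 pairs counted in this class, which 221 reactions make up, a barrier's move has a median size of 2.0 kcal/mol, a gap's move one of 0.3 kcal/mol, and eight of ten gaps move by no more than 0.6 kcal/mol; of the 117 pairs whose gap is called in electronic energy, the order is kept in free energy by 109, turned round by none and too close to call for 8; this pair is among those counted.

Where a further pair of the class comes in, the gap in free energy is usually found within 0.6 kcal/mol of the gap in electronic energy; the barriers themselves move at least twice as far: 2.0 kcal/mol in the median against 0.3 kcal/mol; these numbers leave aside how near the harmonic treatment comes to the truth.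

With 0.5 kcal/mol, the move of this pair's gap lies within the 0.6 kcal/mol that eight of ten keep; the pair's order holds: the 4-acetylphenyl member has the lower barrier in electronic energy and in free energy.

How often such an estimate holds was counted on some computed cases of the class; for further cases it may hold less often.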